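`[N-:6]=[N+:1]=[O:3].C/[CH:5]=[CH:7]\CC#N>>C[C@@H:5]1[N:6]=[N:1][O:3][C@@H:7]1CC#N`

`[N-:6]=[N+:1]=[O:3].C/[CH:5]=[CH:7]\[N+](=O)[O-]>>C[C@@H:5]1[N:6]=[N:1][O:3][C@@H:7]1[N+](=O)[O-]`

The two reactions drawn here belong to one class: read from left to right, each is a 1,3-dipolar cycloaddition of nitrous oxide to an alkene.

Both the cyanomethyl member and the nitro member start from nitrous oxide, a chain of three atoms, N6, N1 and O3, with a formal negative charge on N6 and a formal positive charge on N1. Each partner is a cis alkene with its double bond between C5 and C7 and a methyl group on C5. Two bonds form in each reaction, O3-C7 and N6-C5. No bond breaks outright: C7-C5 drops to a single bond, and O3-N1 drops to a single bond. The one change is the group on C7, an atom that gains a bond: a cyanomethyl group, joined through its methylene carbon, in the cyanomethyl member, and a nitro group, joined through its nitrogen, in the nitro member. Each product is a ring of five atoms, C5, N6, N1, O3 and C7, with a double bond between N6 and N1, the methyl group on C5 and the varied group on C7.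

For either member a barrier is the height above the separated molecules; no structure is optimised anew in the solvent model: the geometries are the gas-phase ones; which barrier is the lower is said only for gaps over 1.0 kcal/mol; every barrier below is an electronic energy at B3LYP-D3(BJ)/def2-SVP.

In the gas phase, the cyanomethyl member has a barrier of 23.3 kcal/mol and the nitro member one of 27.6 kcal/mol; between the two lies a gap of 4.3 kcal/mol, the cyanomethyl member being the lower.

The cyanomethyl member's barrier stands at 23.9 kcal/mol and the nitro member's at 28.7 kcal/mol in a conductor-like polarizable continuum model of acetonitrile: the two lie 4.8 kcal/mol apart, and the cyanomethyl member has the lower barrier.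

From the gas phase to the conductor-like model of acetonitrile the cyanomethyl member's barrier moves by +0.6 kcal/mol and the nitro member's by +1.1 kcal/mol: the gap (the nitro member's barrier less the cyanomethyl member's) goes from +4.3 kcal/mol to +4.8 kcal/mol and so moves by 0.5 kcal/mol.

Over 214 counted pairs, made of 201 reactions of this class, a barrier's move has a median size of 0.4 kcal/mol, a gap's move one of 0.5 kcal/mol, and eight of ten gaps move by no more than 1.0 kcal/mol; of the 120 pairs whose gap is called in the gas phase, the order in the conductor-like model of acetonitrile is the same in 108, the reverse in none and too close to call in 12; the count takes in this pair too.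

Where a further pair of the class comes in, take the gap in the gas phase as the estimate of the gap in the conductor-like model of acetonitrile, usually to within 1.0 kcal/mol; a barrier's own median move, 0.4 kcal/mol, does not exceed a gap's 0.5 kcal/mol; these numbers are on the change of medium alone, not on how true the continuum model is.

This pair's own move of the gap, 0.5 kcal/mol, lies within the 1.0 kcal/mol that covers eight cases of ten; the order of the two holds, with the cyanomethyl member the lower in the gas phase as in the conductor-like model of acetonitrile.

How often such an estimate holds was counted on some computed cases of the class; for further cases it may hold less often.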